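`[H]/[N:2]=[N:5]/[C:1](C)(C)[C:3](=O)OC`

Two methyl groups, the ester group through its carbon C3, and the nitrogen N5 sit on C1 in this step: `[H]/[N:2]=[N:5]/[C:1](C)(C)[C:3](=O)OC>>CO[C:3](=O)[NH:2][N:5]=[C:1](C)C`. In this step, as in every member of its class, a carbon-nitrogen bond forms, a carbon-carbon bond breaks, a carbon-nitrogen single bond becomes a double bond and a nitrogen-nitrogen double bond becomes a single bond; the members are steps that start from one molecule, all from a public data set and recomputed here. For the class it counts which bonds change and which of them share an atom, nothing else in the molecule; no member has more than 10 non-hydrogen atoms.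

What is the starting molecule? It is an open-chain diazene with a double bond between N2 and N5. N2 bears one hydrogen, and N5 bears C1, a carbon with four non-hydrogen neighbours. C3 bears a carbonyl oxygen and a methoxy group.

Which bonds change, and between which atoms? N2-C3 forms and C3-C1 breaks. The ester group passes from C1 to N2, the nitrogen that carries the hydrogen. C1-N5 rises to a double bond, and N2-N5 drops to a single bond. At the saddle point C1, C3, N2 and N5 are a ring of four atoms.

What is new in the product? It is a hydrazone. C3 now stands on N2, beside the hydrogen there, and C1, with its two methyl groups, ends in a double bond to N5.

Barriers from the minimum at the reactant end of the path, in electronic energy, in the gas phase, on geometries optimised at B3LYP-D3(BJ)/def2-SVP.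

57.1 kcal/mol at B3LYP/def2-SVP, 57.6 kcal/mol at B3LYP-D3(BJ)/def2-SVP: this step's barrier moves by +0.5 kcal/mol between the two. The 32 steps of its class computed alike show -0.4 kcal/mol in the median for that change, eight of ten between -0.8 kcal/mol and +0.3 kcal/mol: this step lies over the upper end of that span. A small median move, -0.4 kcal/mol: the allowance is what to mind; for a next step of this class computed alike, add the class's median to its barrier at B3LYP/def2-SVP and allow 0.7 kcal/mol either way for the barrier at B3LYP-D3(BJ)/def2-SVP: of the steps counted, eight of ten or more bear that out. 0.5 kcal/mol is this step's miss with nothing added, 0.9 kcal/mol its miss with the median added (57.1 kcal/mol gives 56.7 kcal/mol, against 57.6 kcal/mol at B3LYP-D3(BJ)/def2-SVP); the second is outside the allowance; here the barrier at B3LYP/def2-SVP taken as it is lies nearer than the sum. The 32 steps counted include this step.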